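In `COC(=O)C[N:2]=[N+:3]=[N-:1].C[C:8](C=O)=[CH2:7]>>COC(=O)C[N:2]1[N:3]=[N:1][C@@:8](C)(C=O)[CH2:7]1` the bonds to be made are N2-C7 and N1-C8. As drawn, from left to right, this step is a 1,3-dipolar cycloaddition of an azide to an alkene. No bond breaks as drawn; N2-N3 and C7-C8 each drops to a single bond. The azide `COC(=O)C[N:2]=[N+:3]=[N-:1]` carries on its substituted nitrogen N2 a methylene group that links it to a methyl ester; N3 is the central nitrogen with a formal positive charge, and N1 is the terminal nitrogen with a formal negative charge. The alkene `[CH2:7]=[C:8](C)C=O` is an unsaturated aldehyde: C7 is its methylene end, and C8 bears a methyl group and the aldehyde group. The product `COC(=O)C[N:2]1[CH2:7][C@:8](C)(C=O)[N:1]=[N:3]1` has a five-membered ring of N2, N3, N1, C8 and C7 and carries no formal charge. C8 is a stereocentre in the product, drawn as a single configuration. At the saddle point the reacting atoms form a ring of five atoms, and the arrangement is s-cis: the oxygen of the carbonyl group on C8 lies on the same side of its bond to C8 as the double bond C7-C8. The zero of every barrier is the separated molecules; the geometries are those optimised in the gas phase, and a solvent model enters by single-point energies on them; all barriers rest on electronic energies from B3LYP-D3(BJ)/def2-SVP. This step's barrier is 12.0 kcal/mol in a conductor-like polarizable continuum model of acetonitrile and 10.8 kcal/mol in the SMD (solvation model based on density) continuum model of acetonitrile, and the shift is -1.2 kcal/mol. Among the steps counted for the class, 647 in all, the shift of the barrier has -1.4 kcal/mol as its median and -1.7 kcal/mol to -1.0 kcal/mol as the span of eight in ten; this step is one of the counted; it lies within that span. Should a further step of the class come up, the estimate of the barrier in the SMD model of acetonitrile is the value in the conductor-like model of acetonitrile less 1.4 kcal/mol; the margin that goes with the estimate is 0.4 kcal/mol, the span's greatest distance from the median; the margin takes up the spread of the shift: how near a continuum model comes to a real solvent is another matter. Taking this step as the case, 12.0 kcal/mol less 1.4 kcal/mol is 10.6 kcal/mol; the barrier computed in the SMD model of acetonitrile is 10.8 kcal/mol, and that leaves 0.2 kcal/mol, inside the margin; had nothing been taken off, 1.2 kcal/mol would lie between the two. On the same geometries the more reliable ωB97M-V/def2-TZVP puts this step's gas-phase barrier 7.5 kcal/mol higher than B3LYP-D3(BJ)/def2-SVP does.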